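At the reactant end of the path, before any bond has started to change, there are two separate molecules, methanol and an aldehyde, and the reaction as drawn takes them to formaldehyde and a primary alcohol: `[CH3:8][OH:1].COc1ccc([C@@H](C)[CH:7]=[O:5])cc1>>[CH2:8]=[O:1].COc1ccc([C@@H](C)[CH2:7][OH:5])cc1`.

As drawn, from left to right, this step is an uncatalysed transfer of two hydrogens from an alcohol to a carbonyl group.

Which atoms of methanol, `[CH3:8][OH:1]`, take part? Its carbon is C8 and its oxygen is O1. H1 is bonded to O1, and H8 is one of the three hydrogens on C8. The other two hydrogens on C8 remain there and end up in formaldehyde, `[CH2:8]=[O:1]`. Methanol bears no further group: apart from each other, C8 and O1 carry only hydrogens.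

Which atoms of the aldehyde, `COc1ccc([C@@H](C)[CH:7]=[O:5])cc1`, take part? C7 is the carbonyl carbon and O5 is its oxygen. C7 is bonded to O5, to one hydrogen and to one further carbon.

What stands next to C7? That neighbouring carbon is a stereocentre. It bears one hydrogen, a methyl group and a benzene ring. The ring carries a methoxy group para to the stereocentre. None of the bonds of this carbon appears among the bonds that change.

Which bonds break, and which form? Two bonds break: H8-C8 breaks and O1-H1 breaks. Two bonds form: H8-C7 forms and H1-O5 forms. H8 thus passes from C8 to C7, and H1 passes from O1 to O5.

What becomes of the two carbon-oxygen bonds? C8-O1 rises to a double bond, and the methanol carbon and oxygen become the carbonyl group of formaldehyde. C7-O5 drops to a single bond, and the aldehyde becomes the alcohol `COc1ccc([C@@H](C)[CH2:7][OH:5])cc1`. In that alcohol, C7 carries its original hydrogen and the former H8, and O5 carries the former H1.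

What remains as it was? The methyl group, the benzene ring and the methoxy group are drawn alike on both sides of the reaction. All the bonds that change lie among C8, O1, H1, H8, C7 and O5.

How far a bond has come means the share that it has made of its change in Wiberg bond order between the path's two ends; energies are electronic, at B3LYP-D3(BJ)/def2-SVP, in the gas phase, counted from the complex of the two partners. 33.5 kcal/mol is the barrier, +9.1 kcal/mol the reaction energy. The saddle point in numbers: H8-C7 1.34 Å (bond order 0.46), H1-O5 1.18 Å (bond order 0.46), H8-C8 1.34 Å (bond order 0.47) and O1-H1 1.21 Å (bond order 0.42). There the four forming and breaking bonds have come 50% of their way on the mean; in its class, 40 steps computed alike, the median is 51% and eight of ten lie between 47% and 54%: this step lies inside that span. Cut in two at their median reaction energy, +5.8 kcal/mol, these steps part so: the less uphill half has its saddle points at a median of 50%, the other half at 53%: in this class the bonds have come less far at the saddle points of the less uphill steps; this step is of the more uphill half. From class to class: of the 116 classes computed alike, the third whose median reaction energies are the most downhill (-107.7 kcal/mol to -31.9 kcal/mol) has its classes' saddle points at a median of 27%, the middle third 40%, the third at the uphill end (-6.0 kcal/mol to +37.8 kcal/mol) 51%; this step's class, at +5.8 kcal/mol, is of the last third; for related steps textbooks know this direction, the more downhill the earlier the saddle point, as the Hammond postulate. In this step's class the bonds have come within 4 points of the class's median in eight of ten or more of the steps: so much to allow for on a next step of the class; less far the less uphill that next step is.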